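As drawn in `CN(C)C(=O)[C:6]1=[CH:7][CH:4]=[CH:3][C@@H:8]1[SiH:9](C)C>>CN(C)C(=O)[C:6]1=[CH:8][C@@H:3]([SiH:9](C)C)[CH:4]=[CH:7]1`, the ring carbon C8 bears one hydrogen and the dimethylsilyl group, whose silicon is Si9 and which keeps its own hydrogen and two methyl groups. One ring neighbour of C8, C6, carries the dimethylamide group through its carbonyl carbon; the other ring neighbour, C3, carries one hydrogen. The remaining ring atoms, C7 and C4, each carry one hydrogen as well. The ring has five members, all carbon, and C8 is its one saturated atom. Two double bonds stand in it, one between C6 and C7, the other between C3 and C4, and the single bond C4-C7 joins them, so the ring of the reactant is a substituted cyclopentadiene. The product holds the same five ring carbons and the same substituents in a new arrangement. Silicon stands on C3 there, and C3 is now the saturated ring atom, with its hydrogen still in place. The dimethylamide group stays on C6 and C8 keeps its hydrogen, so the two sides are isomers and no hydrogen changes its atom. C3 and C8 are ring neighbours, so the dimethylsilyl group passes from one ring carbon to the next. Si9-C8 breaks and Si9-C3 forms in this step. A saturated C3 has no double bond, so C3-C4 drops to a single bond. C4-C7 rises to a double bond and C7-C6 drops to a single bond. C8 without silicon takes part in a double bond, so C8-C6 rises to a double bond. C6 stays in a double bond, with C8 in place of C7, so the dimethylamide group stands on a doubly bonded ring carbon on both sides. How high is the barrier to this shift? Each number in a solvent rests on single points at the gas-phase geometries, in electronic energy at B3LYP-D3(BJ)/def2-SVP, and is set against the gas phase; the barrier is counted from the minimum at the reactant end of the path; up to 0.5 kcal/mol counts as about the same. The calculation gives the shift a barrier of 14.4 kcal/mol in the gas phase. In acetonitrile the conductor-like model lowers the barrier by 0.7 kcal/mol and SMD lowers it by 0.4 kcal/mol: the second counts as about the same as in the gas phase. In toluene the conductor-like model lowers the barrier by 0.4 kcal/mol and SMD lowers it by 0.1 kcal/mol: both count as about the same as in the gas phase. Acetonitrile and toluene leave the barrier about where the other does, 0.3 kcal/mol apart, both in the conductor-like model. By charge is meant the IAO charge. The labelled atoms are the ring carbons C3, C4, C6, C7 and C8 and the silicon Si9, and at them Si9-C8 breaks, Si9-C3 forms, C8-C6 rises to a double bond, C4-C7 rises to a double bond, C3-C4 drops to a single bond and C7-C6 drops to a single bond. At the transition state the labelled atoms bear about as much charge, signs aside, as at the reactant end of the path. In every 100 steps computed alike whose labelled atoms bear about as much charge, signs aside, at the transition state, acetonitrile in the conductor-like model lowers the barrier in 46, raises it in 18 and leaves it about the same in 36: this step belongs to the 46 with the lower barrier; in SMD acetonitrile leaves this step's barrier about the same.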